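Bonds to make in `CO[c:7]1o[cH:2][cH:4][cH:8]1.COC(=O)OC[CH:3]=[O:9]>>COC(=O)OC[C@@H:3]1[C@@H:2]2O[C@@:7](OC)([CH:8]=[CH:4]2)[O:9]1`: C2-C3 and C7-O9 form, and no atom or group leaves. Reading the left side: `CO[c:7]1[cH:8][cH:4][cH:2]o1` has a five-membered ring with one oxygen in it. C2 and C7 are the two ring carbons bonded to that oxygen, and C4 and C8 lie between them on the other side of the ring. C7 carries the methoxy group, while C2 carries a hydrogen. In `COC(=O)OC[CH:3]=[O:9]`, the aldehyde carbon C3 and its oxygen O9 are the reacting pair, and the other end of the chain holds the methyl carbonate group. Joining C2 to C3 and C7 to O9 gives `COC(=O)OC[C@H:3]1[O:9][C@:7]2(OC)[CH:8]=[CH:4][C@H:2]1O2`, where the old ring oxygen is a bridge between C2 and C7. C3-O9 drops to a single bond, C2-C4 and C8-C7 drop to single bonds, and C4-C8 rises to a double bond.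

The step drawn here, read from left to right, is a hetero-Diels-Alder reaction of a diene with a heterodienophile.

At the saddle point the reacting atoms form a ring of six atoms, and the shape is exo. The saddle point and the minima on both sides were optimised at B3LYP-D3(BJ)/def2-SVP in gas phase, and every other level here is a single point on those structures. Still open for me: what does each other level do to the barrier? How high is each barrier then, and what does each level give for the reaction energy? Unless something else is named, an energy here is an electronic energy at B3LYP-D3(BJ)/def2-SVP in the gas phase and a barrier is counted from the separated molecules.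

The pair that shares one basis set comes first, starting with the functional that lacks the correction term. With B3LYP-D3(BJ)/def2-SVP as the reference, B3LYP/6-31G(d)//B3LYP-D3(BJ)/def2-SVP gives a barrier, counted from the separated molecules, that is 4.9 kcal/mol higher, in electronic energy in the gas phase. Next, the same basis set with the correction term. With B3LYP-D3(BJ)/def2-SVP as the reference, B3LYP-D3(BJ)/6-31G(d)//B3LYP-D3(BJ)/def2-SVP gives a barrier, counted from the separated molecules, that is 1.8 kcal/mol lower, in electronic energy in the gas phase. Then the other basis set, with the corrected functional. With B3LYP-D3(BJ)/def2-SVP as the reference, B3LYP-D3(BJ)/def2-TZVP//B3LYP-D3(BJ)/def2-SVP gives a barrier, counted from the separated molecules, that is 3.7 kcal/mol higher, in electronic energy in the gas phase. On that basis set, the remaining functional. With B3LYP-D3(BJ)/def2-SVP as the reference, M06-2X/def2-TZVP//B3LYP-D3(BJ)/def2-SVP gives a barrier, counted from the separated molecules, that is 4.4 kcal/mol higher, in electronic energy in the gas phase.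

Now the barriers themselves, with the geometry's own level up front and the others in the same order. With the saddle point and the minima on both sides kept as optimised at B3LYP-D3(BJ)/def2-SVP, the barrier in electronic energy above the separated molecules in the gas phase comes to 9.9 kcal/mol at B3LYP-D3(BJ)/def2-SVP, 14.8 kcal/mol at B3LYP/6-31G(d), 8.1 kcal/mol at B3LYP-D3(BJ)/6-31G(d), 13.6 kcal/mol at B3LYP-D3(BJ)/def2-TZVP and 14.3 kcal/mol at M06-2X/def2-TZVP.

Then the two ends of the path, from the separated reactants to the bicyclic product. The reference level has a reaction energy that comes to -5.1 kcal/mol between the separate, relaxed molecules of the two sides, in electronic energy at B3LYP-D3(BJ)/def2-SVP in the gas phase. Beside it stands a reaction energy that comes to 0.1 kcal/mol between the separate, relaxed molecules of the two sides, in electronic energy at B3LYP/6-31G(d)//B3LYP-D3(BJ)/def2-SVP in the gas phase. Next comes a reaction energy that comes to -7.1 kcal/mol between the separate, relaxed molecules of the two sides, in electronic energy at B3LYP-D3(BJ)/6-31G(d)//B3LYP-D3(BJ)/def2-SVP in the gas phase. The other basis set brings a reaction energy that comes to 0.8 kcal/mol between the separate, relaxed molecules of the two sides, in electronic energy at B3LYP-D3(BJ)/def2-TZVP//B3LYP-D3(BJ)/def2-SVP in the gas phase. The list closes with a reaction energy that comes to -5.8 kcal/mol between the separate, relaxed molecules of the two sides, in electronic energy at M06-2X/def2-TZVP//B3LYP-D3(BJ)/def2-SVP in the gas phase.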